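Problem. Consider the rearrangement `O[C@@H]1[C@@H:3]2[O:2]C[C@H:9]12>>O[C@@H]1[C-:3]=[O+:2]C[CH2:9]1`, in which a bicyclic reactant gives a single monocyclic product. How high is the barrier, and where between reactant and product does the transition state stand? Unless something else is named, an energy here is an enthalpy at B97-D3/def2-mSVP in the gas phase, and a barrier is counted from the reactant as the data set optimised it. The energies at B97-D3/def2-mSVP are those of the data set of Grambow, Pattanaik and Green; the set checked that the motion of the imaginary mode fits the bonds that change and reports no path followed down from the saddle point; bond orders, charges and any energy named at B3LYP-D3(BJ)/def2-SVP are ours, on the data set's geometries.

Which bonds change? In the reactant C3 carries H3 and is bonded to O2 and to C9. In the product the former H3 sits on C9. C3-H3 breaks, C9-C3 breaks, and C9-H3 forms. C3 is drawn in the product with two neighbours only, a formal negative charge, and a double bond to a formally positive O2.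

What kind of transition state is this? The three reacting atoms, C3, H3 and C9, make a ring of three atoms, with the hydrogen held between the two carbons.

What would one expect for the barrier? The forecaster reasoned that the lone pair of the neighbouring oxygen would support the two-coordinate carbon of the product. It also thought that opening the small fused rings would help. Against this, the forecaster held that such a carbon would still cost much energy compared with ordinary single bonds, so that the barrier should be at least the reaction enthalpy plus a small extra cost for the back reaction.

How high is it? The calculation gives a 54.6 kcal/mol barrier in enthalpy at B97-D3/def2-mSVP in the gas phase (above the reactant as the data set optimised it). On the height of the barrier: the blind forecast of 50.0 kcal/mol for the barrier in enthalpy at B97-D3/def2-mSVP in the gas phase (above the reactant as the data set optimised it) came out 4.6 kcal/mol too low.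

What do the two sides say? Between them the calculation gives a reaction energy of 4.5 kcal/mol in enthalpy at B97-D3/def2-mSVP in the gas phase (between the two sides as the data set optimised them). For the way back it gives a reverse barrier of 50.1 kcal/mol in enthalpy at B97-D3/def2-mSVP in the gas phase (above the product as the data set optimised it). At this level, that is higher than the small extra cost that the forecaster had allowed for the back reaction.

Where should the hydrogen sit at the saddle point? The forecaster expected a compact triangle with H3 closer to C9 than to C3. It reasoned that the breaking bond to hydrogen would be stretched beyond a normal bond, and that the forming one would be a lengthened normal bond.

Where does it sit? At the saddle point the calculation gives 1.33 Å for C9-H3 and 1.39 Å for C3-H3 and 1.90 Å for C9-C3 at the transition state. For the forming bond, the forecast of 1.28 Å for C9-H3 came out 0.05 Å too short, which counts as a hit. For the breaking bond, the forecast of 1.42 Å for C3-H3 came out 0.03 Å too long, which counts as a hit. For reference, the calculation gives a C3-H3 distance of 1.09 Å in the reactant as the data set optimised it and a C9-C3 distance of 1.53 Å.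

How far has each bond come? Here by bond order is meant the Wiberg bond order in the IAO basis, by charge the IAO charge, at B3LYP-D3(BJ)/def2-SVP on the data set's geometries. The calculation finds that C9-H3 has made 49% of its change in bond order at the transition state, that C3-H3 has made 53% of its change in bond order, and that C9-C3 has made 49% of its change in bond order. As a mean, on average the three forming and breaking bonds stand at 50% of their change in bond order. The bond from C3 to oxygen shows an O2-C3 bond order of 1.03.

What of the charge on the migrating hydrogen? The calculation gives a charge of 0.14 e on H3 in the reactant as the data set optimised it, and then a charge of 0.17 e on H3 at the transition state.

Answer: a barrier of 54.6 kcal/mol in enthalpy at B97-D3/def2-mSVP in the gas phase (above the reactant as the data set optimised it); a central transition state.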